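In the ketene `O=[C:4]=[CH:7]Cl`, a chlorine atom and a hydrogen sit on C7, and C4 next to it carries the ketene oxygen. In the aldehyde `C1CC1[CH:2]=[O:1]`, a cyclopropyl group and a hydrogen sit on C2, which is double-bonded to O1. The product is `O=[C:4]1[C@H:7](Cl)[C@H:2](C2CC2)[O:1]1`.

The step drawn here, read from left to right, is a [2+2] cycloaddition of a ketene with a carbonyl compound to a beta-lactone.

The product holds a four-membered ring. C7-C2 forms between the carbon bearing chlorine and the carbon bearing the cyclopropyl group, and C4-O1 forms between the central ketene carbon and the aldehyde oxygen. C7-C4 drops to a single bond, and C2-O1 drops to a single bond. The ketene oxygen becomes the carbonyl oxygen of the lactone at C4. C7 and C2 are stereocentres in the product, each with its hydrogen, and neither reactant has a stereocentre.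

Electronic energies in the gas phase are used throughout; only the level of the energy changes: the geometries are those of B3LYP-D3(BJ)/def2-SVP; a reaction energy is the difference between the separate, relaxed molecules of the two sides. This step's reaction energy reads -33.9 kcal/mol at M06-2X/def2-TZVP and -35.4 kcal/mol at ωB97M-V/def2-TZVP; that is a shift of -1.5 kcal/mol. Over 383 counted steps of this class, the shift has its median at -1.7 kcal/mol; -2.2 kcal/mol to -1.2 kcal/mol holds eight of ten; this step, one of those counted, lies inside that span. For a further step of this class, the reaction energy at ωB97M-V/def2-TZVP is estimated as the one at M06-2X/def2-TZVP less 1.7 kcal/mol, usually to within 0.5 kcal/mol, that span's farthest reach from its median; it is the shift's spread that the margin measures: how near either level comes to the true value is another matter. Applied to this step, the rule turns -33.9 kcal/mol into -35.6 kcal/mol (less 1.7 kcal/mol), against -35.4 kcal/mol at ωB97M-V/def2-TZVP; the difference, 0.2 kcal/mol, is inside the margin.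

How often such an estimate holds was counted on some computed cases of the class; for further cases it may hold less often.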